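`C1CC12[O:6][CH2:3][CH2:4]2`

A: Start with the bonds. C4-H3 forms. C3-H3 breaks, and so does C4-C3. That is the whole list of bonds made and broken as drawn.

B: Show me the reactant, so that I can place the labels.

A: It is `C1CC12[O:6][CH2:3][CH2:4]2`, a four-membered ring holding O6, C3, C4 and a carbon that it shares with a cyclopropane. C3 carries H3 and is bonded both to O6 and to C4. C4 is a methylene group between C3 and the shared carbon.

B: And the product?

A: It is `C1CC1([O+:6]=[CH-:3])[CH3:4]`. The four-membered ring is open. C4 has become a methyl group on the cyclopropane carbon, and it now holds the former H3. C3 keeps one hydrogen and O6 as its neighbours, and the drawing gives it a negative formal charge, with the positive one on O6.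

B: So H3 moves from C3 to the neighbouring C4 while the link between these two carbons is given up. Which atoms make up the reacting ring?

A: C3, C4 and H3, a ring of three atoms. The cyclopropane takes no part in the list of changes.

B: Then my questions. How do the three bonds stand at a point near the start of the stretch in which they change? Where on that stretch does the transition state lie? How high is the barrier? Does the path run in one go or in several parts?

A: Two conventions before any value. On the bonds, by bond order is meant the Wiberg bond order in the IAO basis, by charge the IAO charge. On the energies, unless something else is named, an energy here is an electronic energy at B3LYP-D3(BJ)/def2-SVP in the gas phase, and a barrier is counted from the minimum at the reactant end of the path.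

B: Good. Take a point near the start and look at the triangle: the distance from H3 to each carbon, and the distance between the carbons.

A: The calculation gives this much for the triangle: 8% into the stretch of the path in which the bonds change, the electronic energy at B3LYP-D3(BJ)/def2-SVP in the gas phase stands at 68.0 kcal/mol above the minimum at the reactant end of the path; C4-H3 is 1.80 Å long (bond order 0.06), C3-H3 is 1.11 Å long (0.88), C4-C3 is 2.03 Å long (0.90).

B: Next I want the place of the saddle point.

A: According to the calculation, the transition state lies at 37% of the stretch of the path in which the bonds change. Also, judged by how far the bond changes have come, the transition state is central.

B: And the shape of the path as a whole?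

A: The calculation finds that the path runs in one stage.

B: Each bond has a point at which it is midway through its change. Where are these three points?

A: For the new bond to hydrogen, C4-H3 reaches half of its change at 40% of the stretch of the path in which the bonds change. For the old one, C3-H3 reaches half of its change at 38% of that stretch, and for the ring bond, C4-C3 reaches half of its change at 40% of that stretch.

B: Now a point beyond the saddle. Look at the same three distances again, and at where H3 stands between its two carbons.

A: On the product side the calculation shows the following state of the triangle: 50% into the stretch of the path in which the bonds change, the electronic energy at B3LYP-D3(BJ)/def2-SVP in the gas phase stands at 84.1 kcal/mol above the minimum at the reactant end of the path; C4-H3 is 1.18 Å long (bond order 0.64), C3-H3 is 1.44 Å long (0.29), C4-C3 is 2.15 Å long (0.36).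

B: That leaves the height of the climb.

A: For the path itself the calculation gives a barrier of 85.9 kcal/mol in electronic energy above the minimum at the reactant end of the path at B3LYP-D3(BJ)/def2-SVP in the gas phase.

B: Is there a second level on the same geometries?

A: Yes, and there the calculation gives a barrier of 86.1 kcal/mol in electronic energy above the minimum at the reactant end of the path at ωB97M-V/def2-TZVP//B3LYP-D3(BJ)/def2-SVP in the gas phase.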